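`N#C[C:8]#[N+:4][O-:7].C1CC[C:6](=[S:3])CC1`

The bonds to make are C8-S3 and O7-C6, and I read them off this drawing: `N#C[C:8]#[N+:4][O-:7].C1CC[C:6](=[S:3])CC1>>N#C[C:8]1=[N:4][O:7][C:6]2(CCCCC2)[S:3]1`. As drawn, from left to right, this step is a 1,3-dipolar cycloaddition of a nitrile oxide to a thiocarbonyl group. On the left, `N#C[C:8]#[N+:4][O-:7]` has the cyano group on C8, a triple bond from C8 to N4, and O7 on N4, with the formal plus on N4 and the formal minus on O7. Its partner `C1CC[C:6](=[S:3])CC1` is a six-membered carbon ring in which C6 carries S3 through a double bond. On the right, `N#C[C:8]1=[N:4][O:7][C:6]2(CCCCC2)[S:3]1` holds a new five-membered ring: C8 is joined to N4, N4 to O7, O7 to C6, C6 to S3 and S3 back to C8. C6 now belongs to both rings, and the cyano group is still on C8. N4 and O7 stay joined on both sides, and the formal charges are gone. Each new bond is a single bond as drawn, C8 to S3 and O7 to C6. As drawn, no bond is lost outright. S3-C6 drops to a single bond, and C8-N4, drawn triple on the left, is drawn double on the right.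

What I want to learn from the calculation comes in turn, walking from the left-hand side of the drawing to the right. Now the path itself: unless something else is named, barriers are counted from the complex of the two partners and given in electronic energy, in the gas phase, at B3LYP-D3(BJ)/def2-SVP. Bond orders are Wiberg bond orders in the IAO basis. Where does the transition state lie? The transition state is reached at 26% of the stretch of the path in which the bonds change. Now to the atoms C8 and S3, and O7 and C6. 25% of the way along the stretch of the path in which the bonds change, the electronic energy at B3LYP-D3(BJ)/def2-SVP in the gas phase lies 9.0 kcal/mol above the complex of the two partners; C8-S3 measures 2.45 Å (bond order 0.26), O7-C6 measures 2.47 Å (0.15).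

How high is the climb to the transition state? In the calculation the step has a barrier of 9.0 kcal/mol above the complex of the two partners, in electronic energy at B3LYP-D3(BJ)/def2-SVP in the gas phase. Beside it stands a barrier of 10.7 kcal/mol above the complex of the two partners, in electronic energy at ωB97M-V/def2-TZVP//B3LYP-D3(BJ)/def2-SVP in the gas phase. Is the transition state early, or late? Judged by how far the bond changes have come at the transition state, 22% on average (under 40% early, over 60% late), the transition state is early; the per cent of the stretch says where it lies on the way, which is another measure. The path runs in one stage.

Do C8-S3 and O7-C6 change together or one after the other? Along the path C8-S3 changes before O7-C6. Bond by bond, C8-S3 has made half of its change by 42% of the stretch of the path in which the bonds change, and O7-C6 has made half of its change by 59% of that stretch. Back to C8 and S3, and to O7 and C6. 50% of the way along the stretch of the path in which the bonds change, the electronic energy at B3LYP-D3(BJ)/def2-SVP in the gas phase lies 3.4 kcal/mol above the complex of the two partners; C8-S3 measures 2.16 Å (bond order 0.63), O7-C6 measures 2.22 Å (0.36). At 50% of that stretch the path is not yet at its end: the energy there lies 36.8 kcal/mol above the minimum at the product end of the path. The whole step comes out with a reaction energy of -33.4 kcal/mol between the minima at the two ends of the path, in electronic energy at B3LYP-D3(BJ)/def2-SVP in the gas phase. B3LYP-D3(BJ)/def2-SVP puts this step's reaction energy too high: on the same geometries ωB97M-V/def2-TZVP gives -45.4 kcal/mol.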